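Which groups sit on the reacting atoms of `CC[C@@H:8]1[C:5](=O)[CH:6]=[C:2]1c1ccccc1>>CC/[CH:8]=[C:2](\c1ccccc1)[CH:6]=[C:5]=O`? C8 carries an ethyl group and a hydrogen, and it is a stereocentre as drawn. C5 is the carbonyl carbon, C6 carries a hydrogen, and C2 carries the phenyl group.

The step drawn here, read from left to right, is an electrocyclic ring opening of a cyclobutenone to a vinylketene.

What is each molecule? The reactant, `CC[C@@H:8]1[C:5](=O)[CH:6]=[C:2]1c1ccccc1`, is a four-membered carbocycle with a ketone carbonyl and one double bond in the ring. Its ring runs from C5 through C6 and C2 to C8 and closes at C5, and the ring double bond is C6-C2. The product, `CC/[CH:8]=[C:2](/[CH:6]=[C:5]=O)c1ccccc1`, is an open chain: C5 is the ketene carbon, bonded to its oxygen and to C6, and C6 is bonded to C2.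

Which bonds change? C5-C8 breaks, and no pair of atoms is newly joined. C5-C6 rises to a double bond. C2-C8 rises to a double bond. C6-C2 drops to a single bond.

What do the atoms carry on the product side? C5 bears no hydrogen and no carbon substituent beyond C6. C8 is no longer a stereocentre, and the C2-C8 double bond is drawn with the ethyl and phenyl groups cis.

A reaction energy is the difference between the reactant and the product, each at its lowest located minimum; the energies are electronic, in the gas phase; both levels are run on one set of geometries, from B3LYP-D3(BJ)/def2-SVP.

From B3LYP-D3(BJ)/def2-SVP to B3LYP-D3(BJ)/def2-TZVP this step's reaction energy goes from 1.6 kcal/mol to -0.8 kcal/mol, a shift of -2.4 kcal/mol; the two levels give the reaction energy opposite signs.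

For this class (919 counted steps), shifts run from -2.9 kcal/mol to -0.7 kcal/mol in eight cases of ten, with a median of -1.8 kcal/mol; this step, one of those counted, lies inside that span.

As to a further step of the class, the reaction energy at B3LYP-D3(BJ)/def2-TZVP is estimated as the one at B3LYP-D3(BJ)/def2-SVP less 1.8 kcal/mol, allowing 1.1 kcal/mol, as far as that span reaches from the median; what the margin covers is the shift's spread among the counted steps, not the error of either level.

This step by the rule: 1.6 kcal/mol less 1.8 kcal/mol comes to -0.2 kcal/mol, where B3LYP-D3(BJ)/def2-TZVP gives -0.8 kcal/mol; 0.6 kcal/mol apart, inside the margin. B3LYP-D3(BJ)/def2-TZVP puts this step's reaction energy too low: on the same geometries ωB97M-V/def2-TZVP gives +2.7 kcal/mol. In electronic energy the step is therefore uphill, not downhill.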